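The bonds to be made in `C/[N:7]=[N+:9](\C)[N-:6]C.O=[N+]([O-])[CH:2]=[CH2:8]>>C[N:7]1[N:9](C)[N:6](C)[C@@H:2]([N+](=O)[O-])[CH2:8]1` are N7-C8 and N6-C2, and N7-N9 and C8-C2 each drop to a single bond. The step drawn here, read from left to right, is a 1,3-dipolar cycloaddition of an azimine to an alkene. The azimine `C/[N:7]=[N+:9](\C)[N-:6]C` is an open chain of three nitrogen atoms, N7, N9 and N6, and each of the three carries one methyl group. N9, the middle atom, bears the formal positive charge, and the end atom N6 bears the formal negative charge. The alkene `[CH2:8]=[CH:2][N+](=O)[O-]` is nitroethene: C2 carries the nitro group and one hydrogen, and C8 is a methylene end. In the product `C[N:7]1[CH2:8][C@H:2]([N+](=O)[O-])[N:6](C)[N:9]1C`, N7, N9, N6, C2 and C8 make up a five-membered ring, N9 and N6 are neutral as drawn, and each of the three nitrogen atoms keeps its methyl group. C2 is drawn there as a stereocentre, with the nitro group and a hydrogen as its two substituents outside the ring. At the saddle point the reacting atoms form a ring of five atoms, and with the nitro group as the reference group the transition state is exo.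

Barriers are told in electronic energy, at B3LYP-D3(BJ)/def2-SVP; the structures are the gas-phase ones throughout, and a solvent model is laid on them in single-point calculations; barriers are heights above the separated molecules. From the gas phase to a conductor-like polarizable continuum model of toluene this step's barrier goes from 5.2 kcal/mol to 4.6 kcal/mol: the change of medium shifts the barrier by -0.6 kcal/mol. With 203 steps of this class counted, eight of ten shifts lie from +1.0 kcal/mol to +3.5 kcal/mol, around a median of +2.3 kcal/mol; this step is one of the counted; it lies below that span. Where a further step of this class comes in, to get the barrier in the conductor-like model of toluene, add 2.3 kcal/mol to the one in the gas phase, the margin being 1.3 kcal/mol, the span's greatest distance from the median; the margin is as wide as the shift scatters in the class and says nothing of a model's accuracy; at 1.3 kcal/mol the margin is over half of the median's 2.3 kcal/mol: the rule says which way the barrier shifts rather than how far. Worked through for this step, 5.2 kcal/mol plus 2.3 kcal/mol equals 7.5 kcal/mol; the barrier computed in the conductor-like model of toluene is 4.6 kcal/mol, so that 2.9 kcal/mol lies between the two, outside the margin; had nothing been added, only 0.6 kcal/mol would lie between the two: this step is served better without the rule.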